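Begin with what the forecaster could see: the structures and the bonds that change. The numbers of the calculation were hidden from it. Here is the step as drawn: `CC(=O)OC[C:7]1=[CH:3][CH:8]=[CH:1][CH2:9][S:4](=O)(=O)[CH2:2]1>>CC(=O)OC[C:7](/[CH:3]=[CH:8]\[CH:1]=[CH2:9])=[CH2:2].O=[S:4]=O`. As drawn, from left to right, this step is a cheletropic loss of sulfur dioxide from a 2,7-dihydrothiepine 1,1-dioxide to a hexa-1,3,5-triene whose middle double bond is cis along the chain.

Now read the drawing with me. The ring of the reactant has seven atoms, six carbons and one sulfur. S4 carries two oxygens and sits between two methylene carbons, C9 and C2. An ester group hangs from C7 through a methylene link, and C7 is joined directly to C2. Two bonds break, C9-S4 and C2-S4. Along the carbon chain, C9-C1, C8-C3 and C7-C2 each rise to a double bond, while C1-C8 and C3-C7 each drop to a single bond.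

What would you make of the barrier from that alone? The forecaster reasoned that sulfur dioxide would be an excellent leaving fragment. It reasoned that the open triene would gain full conjugation and the entropy of fragmentation. It guessed a figure for the barrier from those two points.

How would the two breaking bonds differ? The forecaster thought the ester-bearing carbon on C7 would withdraw weakly through the sigma framework. It expected C2-S4 to stretch further than C9-S4 at the transition state, and it guessed a distance for each.

And where on the path would the saddle point sit? The forecaster reasoned that sulfur dioxide would form cleanly and that the new double bonds would still be incomplete once the carbon-sulfur bonds were stretched. It concluded that the transition state should be early.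

Now open the calculation. For the energies, the level is B3LYP-D3(BJ)/def2-SVP in the gas phase and the energies are given in free energy (harmonic, 1 M), unless something else is named; a barrier is counted from the minimum at the reactant end of the path. How high is the climb? The calculation gives a barrier in free energy (harmonic, 1 M) above the minimum at the reactant end of the path at B3LYP-D3(BJ)/def2-SVP in the gas phase that comes to 17.2 kcal/mol. The blind forecast of 26.0 kcal/mol for the barrier in free energy (harmonic, 1 M) above the minimum at the reactant end of the path at B3LYP-D3(BJ)/def2-SVP in the gas phase lies 8.8 kcal/mol over the calculated value. Next comes a reaction energy in free energy (harmonic, 1 M) between the minima at the two ends of the path at B3LYP-D3(BJ)/def2-SVP in the gas phase that comes to 6.1 kcal/mol.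

What does the path look like? The path runs in one stage, and its saddle point has a single imaginary frequency of 277i cm-1.

Take the methylene end at C9 next. The optimised structures show a C9-S4 distance of 1.84 Å at the reactant end of the path and a C9-S4 distance of 2.37 Å at the transition state. The forecast of 2.30 Å for C9-S4 is 0.07 Å shorter than the calculated value and counts as a hit.

Cross the ring to C2, and you find a C2-S4 distance of 1.85 Å at the reactant end of the path and a C2-S4 distance of 2.40 Å at the transition state. The forecast of 2.45 Å for C2-S4 is 0.05 Å longer than the calculated value and counts as a hit.

Before you read the bonds themselves, one definition: by bond order is meant the Wiberg bond order in the IAO basis, by charge the IAO charge. How do the two bonds share the motion? Of the stretching of the two breaking bonds in the imaginary mode, C9-S4 makes up 55%, and of the stretching of the two breaking bonds in the imaginary mode, C2-S4 makes up 45%. Along the path C2-S4 and C9-S4 change together, with a synchronicity of 0.97 at the transition state.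

What happens at sulfur itself? S4 carries a charge of 1.91 e on S4 at the reactant end of the path and a charge of 1.47 e on S4 at the transition state. Look along the carbons, and the saddle point has a C9-C1 bond order of 1.51, a C8-C3 bond order of 1.52 and a C7-C2 bond order of 1.50. Beside them stand a C1-C8 bond order of 1.33 and a C3-C7 bond order of 1.30.

Back to the two bonds that break: the bond order of C9-S4 at the transition state, 0.27, and that of C2-S4, 0.26, are about the same. How far have they come? C9-S4 stands at 64% of its change in bond order at the transition state, and C2-S4 stands at 68% of its change in bond order. At the transition state, C2-S4 and C9-S4 are about equally far along. The two breaking bonds have made 66% of their change in bond order on average at the transition state.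

So where on the path does the transition state stand? The blind forecast that the transition state would be early does not hold: the saddle point is late. On the same geometries the more reliable ωB97M-V/def2-TZVP puts this step's barrier 17.1 kcal/mol higher than B3LYP-D3(BJ)/def2-SVP does. ωB97M-V/def2-TZVP also gives this step a reaction energy of +14.8 kcal/mol in free energy.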